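`[N-:9]=[N+:4]=[O:1].COC(OC)[CH:8]=[CH2:3]>>COC(OC)[C@H:8]1[O:1][N:4]=[N:9][CH2:3]1`

`[N-:9]=[N+:4]=[O:1].C1CC1[CH:8]=[CH2:3]>>C1CC1[C@@H:8]1[O:1][N:4]=[N:9][CH2:3]1`

The pair shown is made of two reactions of a single class: from left to right as drawn, a 1,3-dipolar cycloaddition of nitrous oxide to an alkene each time.

One thing separates these two reactions: the group on C8. The dimethoxymethyl member carries there a carbon with one hydrogen and two methoxy groups; the cyclopropyl member carries a three-membered carbon ring, joined through one of its ring carbons. On the left-hand side of each reaction stand two molecules: nitrous oxide, the chain N9, N4, O1, with formal charges on N9 and N4, and an alkene whose double bond runs between C8 and C3. C3 is the bare end of that alkene, with two hydrogens and no group. On the right-hand side of each stands one molecule, a five-membered ring of C8, O1, N4, N9 and C3, with no formal charges. The bond changes are the same for both members. O1-C8 forms, and N9-C3 forms. O1-N4 drops to a single bond. C8-C3 drops to a single bond. No bond is lost outright. On each side the changed group sits on C8, itself an atom whose bonds change: an alkene carbon on the left, a ring carbon bonded to O1 and C3 on the right.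

The structures of reactants and products were optimised once, in the gas phase, and both media use them; lower means further towards the negative; at 1.0 kcal/mol or less apart, two reaction energies are too close to call; what is compared throughout is the electronic reaction energy at B3LYP-D3(BJ)/def2-SVP; either member's reaction energy is a difference between the separate, relaxed molecules of the two sides: right-hand side less left-hand side.

The dimethoxymethyl member's reaction energy in the gas phase amounts to -12.0 kcal/mol, the cyclopropyl member's to -8.5 kcal/mol: a difference of 3.5 kcal/mol, and the dimethoxymethyl member lies lower.

In a conductor-like polarizable continuum model of acetonitrile the dimethoxymethyl member shows a reaction energy of -13.5 kcal/mol, the cyclopropyl member one of -10.5 kcal/mol; the two differ by 3.0 kcal/mol, with the dimethoxymethyl member the lower.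

The difference, the cyclopropyl member's reaction energy less the dimethoxymethyl member's, is itself a reaction energy: that of a formal exchange, the cyclopropyl member's reaction run forwards and the dimethoxymethyl member's run backwards.

Putting the conductor-like model of acetonitrile in place of the gas phase shifts the dimethoxymethyl member's reaction energy by -1.5 kcal/mol and the cyclopropyl member's by -2.0 kcal/mol: the difference goes from +3.5 kcal/mol to +3.0 kcal/mol, a change of 0.5 kcal/mol.

The count for this class covers 104 pairs built from 119 reactions: a pair's difference changes by a median of 0.6 kcal/mol, against 1.8 kcal/mol for a reaction energy alone, both as sizes; in eight pairs out of ten the change is 1.3 kcal/mol or less; of 76 pairs with a lower member in the gas phase, that member is still the lower in the conductor-like model of acetonitrile in 65, the other one in 1, and the call is too close in 10; that count includes this pair.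

For a pair of the class that was not counted, the difference in the gas phase is kept as the estimate in the conductor-like model of acetonitrile, with 1.3 kcal/mol either way covering eight cases out of ten; the lower member stays the lower in 65 of 76 pairs that can be ranked; one reaction energy alone shifts by 1.8 kcal/mol in the median, at least double the 0.6 kcal/mol of a difference; the counts compare one setting with the other and give no verdict on the continuum model.

This pair's own difference changes by 0.5 kcal/mol between the two settings, within the rule's 1.3 kcal/mol; the ranking is the same both times: the dimethoxymethyl member lies lower in the gas phase and in the conductor-like model of acetonitrile.

How often such an estimate holds was counted on some computed cases of the class; for further cases it may hold less often.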